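The bonds to be made and broken can be read from the drawing, `C[CH2:1][OH:8].C1CC([C:9](C2CC2)=[O:4])C1>>C[CH:1]=[O:8].C1CC([C@H:9](C2CC2)[OH:4])C1`: H1-C9 and H8-O4 form, H1-C1 and O8-H8 break. H1 leaves C1 and ends on C9; H8 leaves O8 and ends on O4. C1-O8 rises to a double bond, and C9-O4 drops to a single bond. C9 carries a three-membered ring and a four-membered ring on both sides of the arrow, and neither ring loses or gains a bond. The step drawn here, read from left to right, is an uncatalysed transfer of two hydrogens from an alcohol to a carbonyl group.

On which structures do the energies of this step stand? The saddle point and the minima on both sides were optimised at B3LYP-D3(BJ)/def2-SVP. Every other level in this text is a single point on those structures. Two questions stay open: how high is the barrier at each level, and how large is the shift against the level of the geometry?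

The level of the geometry comes first. Unless something else is named, barriers are counted from the separated molecules and given in electronic energy, in the gas phase, at B3LYP-D3(BJ)/def2-SVP. What does the step cost there? The calculation finds a 20.8 kcal/mol barrier in electronic energy above the separated molecules at B3LYP-D3(BJ)/def2-SVP in the gas phase. And what separates the two sides of the arrow? Between them lies a 6.5 kcal/mol reaction energy in electronic energy between the separate, relaxed molecules of the two sides at B3LYP-D3(BJ)/def2-SVP in the gas phase.

The next question concerns a second level, applied to the same saddle point and the same minima. What barrier does it give? The step has a 28.8 kcal/mol barrier in electronic energy above the separated molecules at M06-2X/6-311+G(d,p)//B3LYP-D3(BJ)/def2-SVP in the gas phase. What of the two sides of the arrow there? Computed on those minima, they have a 6.5 kcal/mol reaction energy in electronic energy between the separate, relaxed molecules of the two sides at M06-2X/6-311+G(d,p)//B3LYP-D3(BJ)/def2-SVP in the gas phase. How large is the shift in the barrier? Set against B3LYP-D3(BJ)/def2-SVP, M06-2X/6-311+G(d,p)//B3LYP-D3(BJ)/def2-SVP raises the barrier, counted from the separated molecules, by 8.0 kcal/mol; both barriers are in electronic energy in the gas phase.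

One level remains, again on the same structures. Which barrier belongs to it? The saddle point stands at a 28.7 kcal/mol barrier in electronic energy above the separated molecules at M06-2X/def2-TZVP//B3LYP-D3(BJ)/def2-SVP in the gas phase. For the two sides of the arrow, the calculation has a 6.6 kcal/mol reaction energy in electronic energy between the separate, relaxed molecules of the two sides at M06-2X/def2-TZVP//B3LYP-D3(BJ)/def2-SVP in the gas phase. And the shift in the barrier against the level of the geometry? Set against B3LYP-D3(BJ)/def2-SVP, M06-2X/def2-TZVP//B3LYP-D3(BJ)/def2-SVP raises the barrier, counted from the separated molecules, by 7.9 kcal/mol; both barriers are in electronic energy in the gas phase.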